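`C[C:8](=O)[O:1]/[CH:7]=[C:5](/CC#N)[C:6](C)=[O:2]>>C[C:8](=O)[O:2]/[C:6](C)=[C:5](/CC#N)[CH:7]=[O:1]`

`C[C:8](=O)[O:1]/[CH:7]=[C:5](/c1ccccn1)[C:6](C)=[O:2]>>C[C:8](=O)[O:2]/[C:6](C)=[C:5](/c1ccccn1)[CH:7]=[O:1]`

As drawn, from left to right, either reaction is a 1,5-shift of an acyl group between the two oxygens of an enol ester of a 1,3-dicarbonyl compound.

The two structures differ at a single place: C5 carries a cyanomethyl group in the cyanomethyl member and a 2-pyridyl group in the 2-pyridyl member. The cyanomethyl group is a methylene carbon bearing a cyano group; the 2-pyridyl group is a pyridine ring bound through the ring carbon next to its nitrogen. Every other atom is common to both reactants. Each reactant has an acetyl group on O1, with C8 as its carbonyl carbon. O1 is bonded to C7, which bears one hydrogen and is double-bonded to C5. C5 is also bonded to C6, the carbon of a methyl ketone whose oxygen is O2. In both members the O2-C8 bond forms and the O1-C8 bond breaks, so the acetyl group ends on O2. Along the chain, C5-C7 drops to a single bond, C6-C5 rises to a double bond, C7-O1 rises to a double bond and O2-C6 drops to a single bond. The changed group sits on C5, the middle atom of the chain O1, C7, C5, C6, O2. C5 is an end of neither the forming nor the breaking bond, and two bonds separate it from O1 and from O2. In each product, C6 carries its methyl group and O2, now bearing the acetyl group, while C7 is an aldehyde carbon with O1 as its carbonyl oxygen.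

A gap is called only where it is larger than 1.0 kcal/mol; the energies at both levels rest on the geometries optimised at B3LYP-D3(BJ)/def2-SVP; the two barriers have the same kind of zero: the reactant at its lowest located minimum; the barriers are given in electronic energy, in the gas phase.

The cyanomethyl member comes to a barrier of 19.6 kcal/mol at B3LYP/def2-SVP, the 2-pyridyl member to one of 17.0 kcal/mol; the gap is 2.6 kcal/mol, and the lower barrier is the 2-pyridyl member's.

At B3LYP-D3(BJ)/def2-SVP the barrier is 18.0 kcal/mol for the cyanomethyl member and 15.4 kcal/mol for the 2-pyridyl member; between the two lies a gap of 2.6 kcal/mol, the 2-pyridyl member being the lower.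

The barriers move by -1.6 kcal/mol for the cyanomethyl member and by -1.6 kcal/mol for the 2-pyridyl member between B3LYP/def2-SVP and B3LYP-D3(BJ)/def2-SVP; the gap, the 2-pyridyl member's barrier less the cyanomethyl member's, stays at -2.6 kcal/mol: unchanged to the tenth.

Over 311 counted pairs, made of 235 reactions of this class, the median size of a barrier's move is 0.6 kcal/mol, that of a gap's move 0.2 kcal/mol; 1.0 kcal/mol or less is the move of eight gaps in ten; 179 of the pairs have a gap that is called at B3LYP/def2-SVP: at B3LYP-D3(BJ)/def2-SVP the order is kept in 159 of these, turned round in none and too close to call in 20; this pair is among those counted.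

As for a further pair of this class, take the gap at B3LYP/def2-SVP as the estimate of the gap at B3LYP-D3(BJ)/def2-SVP, usually to within 1.0 kcal/mol; against a gap's 0.2 kcal/mol, a barrier's own median move is 0.6 kcal/mol: twice as much or more; the 1.0 kcal/mol comes from the spread of the gaps' moves and says nothing of the error of either level.

With 0.0 kcal/mol, the move of this pair's gap lies within the allowance of 1.0 kcal/mol; and the order stands: the lower barrier is the 2-pyridyl member's at B3LYP/def2-SVP and at B3LYP-D3(BJ)/def2-SVP.

How often such an estimate holds was counted on some computed cases of the class; for further cases it may hold less often.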